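`COC(=O)[C:7](/[CH:3]=[N:9]/c1ccco1)=[N+:4]=[N-:6]`

Three things sit at the reacting atoms as drawn: a methyl ester group on the diazo carbon C7, a single hydrogen on the imine carbon C3, and a furan ring on the imine nitrogen N9, attached through the furan carbon next to its oxygen. Read from left to right, the step is `COC(=O)[C:7](/[CH:3]=[N:9]/c1ccco1)=[N+:4]=[N-:6]>>COC(=O)[c:7]1[cH:3][n:9](-c2ccco2)[n:6][n:4]1`. The step drawn here, read from left to right, is a ring closure of an alpha-diazoimine to a 1,2,3-triazole. The left-hand molecule is an open chain of five atoms in a row: N6, N4, C7, C3, N9. N4 carries a formal plus charge and N6 a formal minus charge, and the molecule as a whole is neutral. The right-hand molecule is a five-membered ring of three nitrogens and two carbons, and it has no formal charges. Both sides have the same atoms, with one molecule on each side. The one new bond is N9-N6, which joins the two ends of the chain and closes the ring. No bond breaks outright. With the ring written in alternating single and double bonds, C3-C7 rises to a double bond, and N9-C3 and C7-N4 each drop to a single bond. In this class one molecule becomes another; the two reaction energies told here are taken between the reactant and the product, each at its lowest located minimum, as the product side's energy less the reactant side's; energies, geometries and harmonic frequencies alike come from B3LYP-D3(BJ)/def2-SVP, gas phase; each species counts as an ideal gas at 1 atm, 298.15 K. The correction of this step is +2.5 kcal/mol: its reaction energy is -6.8 kcal/mol in electronic energy and -4.3 kcal/mol in free energy. The entropy term alone comes to +1.6 kcal/mol: as many molecules leave as entered, and what changes is mostly vibration; the rest of the correction, +0.9 kcal/mol, is zero-point energy and thermal enthalpy. Over 14,077 computed steps of every class in which one molecule becomes another (up to 26 non-hydrogen atoms), the corrections have their median at 0.0 kcal/mol; -1.7 kcal/mol to +2.8 kcal/mol holds four in five; a step of an unknown class can go by its electronic reaction energy alone, give or take 2.8 kcal/mol. Among 92 counted steps of this class the median correction is +3.1 kcal/mol; +2.3 kcal/mol to +3.7 kcal/mol holds four in five; this step lies inside that range. The reaction energy in free energy of a further step of this class is estimated by its electronic reaction energy plus 3.1 kcal/mol, the margin being 0.8 kcal/mol (how far that range reaches from its median); both margins are on the correction between the two kinds of energy, neither on the level's own error. This step by the coarser rule: -6.8 kcal/mol unchanged, against -4.3 kcal/mol from the calculation, a gap of 2.5 kcal/mol, inside that rule's margin of 2.8 kcal/mol. The class's rule on this step: -6.8 kcal/mol plus 3.1 kcal/mol gives -3.7 kcal/mol, 0.6 kcal/mol from the computed -4.3 kcal/mol, inside the class's margin of 0.8 kcal/mol; on this step the class's rule is the closer of the two.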